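Look at the groups around the reacting atoms in this drawing: `n1c(cccc1)CCCNc1nc(c([c:2](n1)[Cl:1])C)NCc1sc(nc1C)C.C[NH:7]C>>Cc1nc(sc1CNc1c([c:2]([NH+:7](C)C)nc(n1)NCCCc1ccccn1)C)C.[Cl-:1]`. The substrate has a six-membered ring that holds two nitrogen atoms. In that ring C2 bears Cl1. One neighbour of C2 is a ring nitrogen, and the other is a ring carbon with a methyl group. The two remaining ring carbons each bear an amino group. What does the dimethylamine bring? Its N7 carries two methyl groups and one hydrogen. In the product N7 keeps that hydrogen and bears a positive charge, and chloride stands as a separate anion. Which bonds have to change? C2-N7 forms and C2-Cl1 breaks. The step is an attack by a neutral amine at a chlorine-bearing heteroaryl carbon.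

What would you say from the structures alone? The forecaster reasoned that only the attraction within the ion pair would ease the separation of charge. The forecaster judged the ring a poor electrophile, and it reasoned that two amino groups and a methyl group would push electron density into it. It expected a penalty in free energy since two molecules would combine into one. From these three points the forecaster inferred a figure for the barrier. The forecaster pictured a late transition state. It expected C2-N7 to be fairly short there, and it expected C2-Cl1 to be well stretched.

Now turn to the transition state. How long are the two bonds there? The optimised structure has 1.76 Å for C2-N7 and 1.93 Å for C2-Cl1 at the saddle. Compare a C2-Cl1 distance of 1.74 Å at the path's start and a C2-N7 distance of 1.46 Å at the product end of the path. The blind forecast of 1.65 Å for C2-N7 in the transition state lay 0.11 Å too short. The guess of 2.30 Å for C2-Cl1 ended up 0.37 Å too long.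

How far has each bond changed? Here bond orders (Wiberg) and charges stem from GFN2-xTB. The saddle point carries C2-N7 with a bond order of 0.53 in the transition structure and C2-Cl1 with a bond order of 0.72. And which partner gives electrons? The dimethylamine has given up charge at the transition state, and the substrate has taken up charge at the transition state.

How high is the barrier, then? For this question, the measure is gas-phase free energy (low modes after Grimme, at 298 K and 1 atm), from the separate molecules, except where stated. Both geometries and energies are those of OrbMol v2, a neural network potential. The calculation arrives at a 32.5 kcal/mol barrier. The blind guess of 42.0 kcal/mol for the barrier proved 9.5 kcal/mol too high. A single initial conformer stands behind the barrier. The potential was built to copy ωB97M-V with def2-TZVPD. To agree with DFT on similar steps, the energy of the saddle point was lowered by three tenths of a kcal/mol.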